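Student: When these two molecules react, what happens at each bond, and how high is the climb?

Tutor: Let us take it slowly and start at the reactant end of the path, where the two partners stand as drawn and each has its own bonds. The reaction is `C/[N+:4]([CH2-:1])=[CH:8]/C.C[Se][CH:5]=[CH2:7]>>C[Se][C@@H:5]1[CH2:1][N:4](C)[C@@H:8](C)[CH2:7]1`.

As drawn, from left to right, this step is a 1,3-dipolar cycloaddition of an azomethine ylide to an alkene.

Begin with the labels. One partner is `[CH2-:1]/[N+:4](C)=[CH:8]\C`. Its middle atom is N4, which carries a formal positive charge and a methyl group. N4 is joined to C1, a methylene end with a formal negative charge, and by a double bond to C8, which bears a methyl group of its own. The other partner is `[CH2:7]=[CH:5][Se]C`. Here C5 carries the methylseleno group and is double-bonded to C7, a terminal methylene carbon.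

Now read the right-hand side, `C[Se][C@H:5]1[CH2:7][C@H:8](C)[N:4](C)[CH2:1]1`. C8 is bonded to C7 and C1 is bonded to C5. Going round, C1, N4, C8, C7 and C5 make a ring of five atoms, with nitrogen as the one atom in it that is carbon's neighbour from another element. Two bonds form, C8-C7 and C1-C5. C8-N4 drops to a single bond. C7-C5 drops to a single bond as well. The formal charges on N4 and C1 are gone on this side, the methylseleno group stays on C5, and the methyl group stays on C8.

All of this can be read off the drawing. What the drawing leaves open is for the calculation.

Where on the path does the transition state lie? The transition state comes at 27% of the stretch of the path in which the bonds change.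

For the numbers from here on, the level is B3LYP-D3(BJ)/def2-SVP in the gas phase and the energies are given in electronic energy, unless something else is named; a barrier is counted from the complex of the two partners. By bond order is meant the Wiberg bond order in the IAO basis.

Now look at C8 and C7, and at C1 and C5, the atom pairs that the new bonds join. 26% into the stretch of the path in which the bonds change, the electronic energy at B3LYP-D3(BJ)/def2-SVP in the gas phase stands at 1.7 kcal/mol above the complex of the two partners; C8-C7 is 2.41 Å long (bond order 0.26), C1-C5 is 2.59 Å long (0.22).

How high is the barrier? The climb comes out as a 1.7 kcal/mol barrier above the complex of the two partners, in electronic energy at B3LYP-D3(BJ)/def2-SVP in the gas phase. Beside it stands a 2.8 kcal/mol barrier above the complex of the two partners, in electronic energy at ωB97M-V/def2-TZVP//B3LYP-D3(BJ)/def2-SVP in the gas phase.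

How far have the two forming bonds come at the transition state, on the scale of bond order? The two forming bonds have made 21% of their change in bond order at the transition state, on average: by that measure (under 40% early, over 60% late) it is early; where it lies on the way, in per cent of the stretch, is another measure. Along the path the bonds change in one stage.

The path goes on from the transition state toward the ring. Stay with C8-C7 and C1-C5, the two bonds that close it. 73% into the stretch of the path in which the bonds change, the electronic energy at B3LYP-D3(BJ)/def2-SVP in the gas phase stands at 19.9 kcal/mol below the complex of the two partners; C8-C7 is 1.84 Å long (bond order 0.82), C1-C5 is 2.08 Å long (0.72).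

The path goes on beyond the point at 73% of that stretch: the energy there is still 36.1 kcal/mol above the minimum at the product end of the path. The calculation gives a -56.0 kcal/mol reaction energy between the minima at the two ends of the path, in electronic energy at B3LYP-D3(BJ)/def2-SVP in the gas phase.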